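`[CH:4]#[N+:6][NH-:5].CCOC(=O)[C:1]1=[CH:2]CCCC1>>CCOC(=O)[C@@:1]12CCCC[C@@H:2]1[CH:4]=[N:6][NH:5]2`

`[CH:4]#[N+:6][NH-:5].CC(=O)OC[C:1]1=[CH:2]CCCC1>>CC(=O)OC[C@:1]12CCCC[C@H:2]1[CH:4]=[N:6][NH:5]2`

The two reactions drawn here belong to one class: read from left to right, each is a 1,3-dipolar cycloaddition of a nitrile imine to an alkene.

Both reactions use the same three-atom partner and the same carbon ring. The nitrile imine is the parent one: C4 carries a hydrogen and is triply bonded to N6, which has the formal plus charge, and N6 is singly bonded to N5, which carries a hydrogen and the formal minus charge. The alkene is a cyclohexene with its double bond between C1 and C2; C2 carries a hydrogen and C1 carries the substituent. Two bonds form, C4-C2 and N5-C1, and none breaks. C2-C1 drops to a single bond, and C4-N6 is drawn as a double bond in the product.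

The one thing changed is the group on C1, an atom that gains a bond. In the ethoxycarbonyl member, the carbonyl carbon of an ethyl ester is bonded straight to C1. In the acetoxymethyl member, C1 holds a methylene that carries an acetate through its oxygen. Each product is a pyrazoline whose five ring atoms are C1, C2, C4, N6 and N5, fused to the carbocycle through C1 and C2.

All barriers here are electronic energies in the gas phase; one set of geometries, from B3LYP-D3(BJ)/def2-SVP, serves both levels; which barrier is the lower is said only for gaps over 1.0 kcal/mol; a barrier means, for both members, the height above the separated molecules.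

At B3LYP-D3(BJ)/def2-SVP the calculation gives 3.0 kcal/mol for the ethoxycarbonyl member and 4.0 kcal/mol for the acetoxymethyl member: 1.0 kcal/mol apart, and so too close to call.

At ωB97M-V/def2-TZVP one finds a barrier of 7.1 kcal/mol for the ethoxycarbonyl member and of 9.1 kcal/mol for the acetoxymethyl member; the ethoxycarbonyl member's is the lower by 2.0 kcal/mol.

Set against B3LYP-D3(BJ)/def2-SVP, ωB97M-V/def2-TZVP moves the ethoxycarbonyl member's barrier by +4.1 kcal/mol and the acetoxymethyl member's by +5.1 kcal/mol; the acetoxymethyl member's barrier less the ethoxycarbonyl member's makes a gap of +1.0 kcal/mol before the change and of +2.0 kcal/mol after, a move of 1.0 kcal/mol.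

For the 51 pairs counted in this class, which 66 reactions make up, a single barrier moves by a median of 3.7 kcal/mol, the gap of a pair by a median of 0.2 kcal/mol, signs left aside; eight of ten gaps stay within 0.6 kcal/mol; where the gap is called at B3LYP-D3(BJ)/def2-SVP, in 34 pairs, the order holds at ωB97M-V/def2-TZVP in 33, turns in none and is too close to call in 1; this pair is among those counted.

When a further pair of the class is taken up, the estimate of the gap at ωB97M-V/def2-TZVP is the gap at B3LYP-D3(BJ)/def2-SVP, to within 0.6 kcal/mol in eight cases of ten; the barriers themselves move at least twice as far: 3.7 kcal/mol in the median against 0.2 kcal/mol; the 0.6 kcal/mol comes from the spread of the gaps' moves and says nothing of the error of either level.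

The gap of this pair moves by 1.0 kcal/mol, which lies beyond the 0.6 kcal/mol that covers eight cases of ten; and an order that cannot be called at B3LYP-D3(BJ)/def2-SVP is called at ωB97M-V/def2-TZVP: the lower barrier is the ethoxycarbonyl member's.

How often such an estimate holds was counted on some computed cases of the class; for further cases it may hold less often.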